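Student: When someone quotes "the barrier" for this cycloaddition, which number do they mean?

Tutor: Look at the structures before any number. The diene `[CH2:5]=[CH:3]/[CH:6]=[CH:1]/COC` carries a methoxymethyl group on C1, while its other terminus C5 is a plain methylene end. In `C=C[CH:9]=[O:8]` the carbonyl carbon C9 bears a vinyl group, and O8 is the carbonyl oxygen. It is the carbonyl group that adds across the diene. C1-C9 forms and C5-O8 forms, C6-C3 rises to a double bond, and C1-C6, C3-C5 and C9-O8 each drop to a single bond. The product `C=C[C@H]1OCC=C[C@@H]1COC` is a six-membered ring holding one oxygen. At the transition state the reacting atoms form a ring of six atoms, in the exo shape.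

A forecaster who saw only these structures reasoned that a carbonyl group is a poorer partner than an activated alkene. It reasoned that the carbon-oxygen pi bond is strong, and that the methoxymethyl group would give the diene scant help. The forecaster thought the vinyl group on the carbonyl carbon would help somewhat, and it expected a rather demanding climb all the same. For the reaction energy the forecaster argued that heat should be released, but that the cost of the carbon-oxygen pi bond and the lost conjugation would keep the release below that of an all-carbon case.

Now a convention is needed: unless something else is named, an energy here is an electronic energy at ωB97M-V/def2-TZVP on geometries from B3LYP-D3(BJ)/def2-SVP in the gas phase, and a barrier is counted from the separated molecules. For the saddle point the calculation gives a 27.1 kcal/mol barrier in electronic energy above the separated molecules at ωB97M-V/def2-TZVP//B3LYP-D3(BJ)/def2-SVP in the gas phase. On that height, the blind forecast of 27.0 kcal/mol for the barrier in electronic energy above the separated molecules at ωB97M-V/def2-TZVP//B3LYP-D3(BJ)/def2-SVP in the gas phase was 0.1 kcal/mol too low, which counts as a hit. The blind forecast of -18.0 kcal/mol for the reaction energy in electronic energy between the separate, relaxed molecules of the two sides at ωB97M-V/def2-TZVP//B3LYP-D3(BJ)/def2-SVP in the gas phase was 6.1 kcal/mol too high.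

The same saddle point can be quoted in other kinds of energy. With vibrations at rest included we have a 29.2 kcal/mol barrier in electronic energy with zero-point energy above the separated molecules at ωB97M-V/def2-TZVP//B3LYP-D3(BJ)/def2-SVP in the gas phase. The enthalpy of activation is the difference in enthalpy between the transition state and the starting molecules, thermal contributions included. Here it is a 28.1 kcal/mol barrier in enthalpy above the separated molecules at ωB97M-V/def2-TZVP//B3LYP-D3(BJ)/def2-SVP in the gas phase. The next kind is a 42.2 kcal/mol barrier in free energy (harmonic, 1 atm) above the separated molecules at ωB97M-V/def2-TZVP//B3LYP-D3(BJ)/def2-SVP in the gas phase. Treating the low modes differently yields a 42.9 kcal/mol barrier in free energy (low modes after Grimme, 1 atm) above the separated molecules at ωB97M-V/def2-TZVP//B3LYP-D3(BJ)/def2-SVP in the gas phase. Changing the standard state as well yields a 41.0 kcal/mol barrier in free energy (low modes after Grimme, 1 M) above the separated molecules at ωB97M-V/def2-TZVP//B3LYP-D3(BJ)/def2-SVP in the gas phase.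

Finally the level of theory: on the geometries optimised at B3LYP-D3(BJ)/def2-SVP, the saddle point's and those of the minima on both sides, the barrier in electronic energy above the separated molecules in the gas phase comes to 20.9 kcal/mol at B3LYP-D3(BJ)/def2-SVP, 20.3 kcal/mol at B3LYP-D3(BJ)/6-31G(d), 25.1 kcal/mol at B3LYP-D3(BJ)/def2-TZVP, 22.1 kcal/mol at PBE0-D3(BJ)/def2-TZVP and 27.1 kcal/mol at ωB97M-V/def2-TZVP. Among these, set against B3LYP-D3(BJ)/def2-SVP, B3LYP-D3(BJ)/def2-TZVP//B3LYP-D3(BJ)/def2-SVP raises the barrier, counted from the separated molecules, by 4.2 kcal/mol, both in electronic energy in the gas phase. With the other functional, set against B3LYP-D3(BJ)/def2-SVP, PBE0-D3(BJ)/def2-TZVP//B3LYP-D3(BJ)/def2-SVP raises the barrier, counted from the separated molecules, by 1.2 kcal/mol, both in electronic energy in the gas phase.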